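Start with the drawing, class: `c1ccc([C:4](=[O:3])[N-:5][N+:7]#[C:2]c2cccnc2)cc1>>c1ccc(-[c:4]2[o:3][c:2](-c3cccnc3)[n:7][n:5]2)cc1`. What sits on the reacting atoms? On the left, C4 carries a phenyl ring, is drawn double to O3 and is joined to N5. N5 bears a formal negative charge and is bonded to N7, which bears a formal positive charge. N7 is drawn triple to C2, and C2 carries a pyridine ring. On the right, C2-O3 is the new bond. The product holds a five-membered ring with two nitrogen atoms and one oxygen atom, and the phenyl and pyridine rings stay on it.

As drawn, from left to right, this step is a ring closure of an N-acyl nitrile imine to a 1,3,4-oxadiazole.

So what do you mean when you say "the barrier" of this step? How high is it in bare electronic energy? Where does it stand in each other kind of energy? And from which point do you count?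

We need a convention before any number: energies are given in electronic energy at ωB97M-V/def2-TZVP//B3LYP-D3(BJ)/def2-SVP in the gas phase, unless something else is named, and a barrier is counted from the reactant at its lowest located minimum. On that footing, the ring closure has a 4.9 kcal/mol barrier in electronic energy above the reactant at its lowest located minimum at ωB97M-V/def2-TZVP//B3LYP-D3(BJ)/def2-SVP in the gas phase.

Now go through the kinds of energy in turn. Zero-point energy is the vibrational energy that a molecule keeps in its lowest vibrational state. With that term, the calculation places the saddle point at a 4.5 kcal/mol barrier in electronic energy with zero-point energy above the reactant at its lowest located minimum at ωB97M-V/def2-TZVP//B3LYP-D3(BJ)/def2-SVP in the gas phase. What does that term do on its own? Going from electronic energy to electronic energy with zero-point energy at B3LYP-D3(BJ)/def2-SVP in the gas phase moves the barrier, counted from the reactant at its lowest located minimum, by 0.4 kcal/mol, which counts as about the same.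

What about enthalpy? Here the step has a 3.9 kcal/mol barrier in enthalpy above the reactant at its lowest located minimum at ωB97M-V/def2-TZVP//B3LYP-D3(BJ)/def2-SVP in the gas phase.

Next comes free energy, where you meet a 5.8 kcal/mol barrier in free energy (harmonic, 1 atm) above the reactant at its lowest located minimum at ωB97M-V/def2-TZVP//B3LYP-D3(BJ)/def2-SVP in the gas phase. Measured as a shift, going from electronic energy to free energy (harmonic, 1 atm) at B3LYP-D3(BJ)/def2-SVP in the gas phase moves the barrier, counted from the reactant at its lowest located minimum, by 0.9 kcal/mol, which counts as about the same.

And the low modes? Treated the other way, they give a 5.4 kcal/mol barrier in free energy (low modes after Grimme, 1 atm) above the reactant at its lowest located minimum at ωB97M-V/def2-TZVP//B3LYP-D3(BJ)/def2-SVP in the gas phase. As a shift, going from electronic energy to free energy (low modes after Grimme, 1 atm) at B3LYP-D3(BJ)/def2-SVP in the gas phase moves the barrier, counted from the reactant at its lowest located minimum, by 0.4 kcal/mol, which counts as about the same.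

The standard state is the last choice of this kind. Switching it in the harmonic treatment brings you to a 5.8 kcal/mol barrier in free energy (harmonic, 1 M) above the reactant at its lowest located minimum at ωB97M-V/def2-TZVP//B3LYP-D3(BJ)/def2-SVP in the gas phase. Switching it with the low modes after Grimme brings you to a 5.4 kcal/mol barrier in free energy (low modes after Grimme, 1 M) above the reactant at its lowest located minimum at ωB97M-V/def2-TZVP//B3LYP-D3(BJ)/def2-SVP in the gas phase.

Now, where does the count begin? The reactant as drawn is one molecule, and the path has a minimum at its reactant end. The step then shows a 4.9 kcal/mol barrier in electronic energy above the minimum at the reactant end of the path at ωB97M-V/def2-TZVP//B3LYP-D3(BJ)/def2-SVP in the gas phase.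

Where does the step lead? The path ends with a -41.3 kcal/mol reaction energy in electronic energy between the minima at the two ends of the path at ωB97M-V/def2-TZVP//B3LYP-D3(BJ)/def2-SVP in the gas phase. The calculation also holds a -32.2 kcal/mol reaction energy in electronic energy between the minima at the two ends of the path at B3LYP-D3(BJ)/def2-SVP in the gas phase.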